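`C[B:9](C)[CH2:3]/[CH:7]=[CH:8]\c1ccc([N+](=O)[O-])cc1>>C[B:9](C)[C@H:8](c1ccc([N+](=O)[O-])cc1)[CH:7]=[CH2:3]`

`Cc1ccc(/[CH:8]=[CH:7]\[CH2:3][B:9](C)C)cc1>>Cc1ccc([C@@H:8]([B:9](C)C)[CH:7]=[CH2:3])cc1`

The pair shown is made of two reactions of a single class: each time, from left to right as drawn, a 1,3-borotropic shift of an allylboron compound.

Both reactions share one reacting frame: a boron atom, B9, bearing two methyl groups, and a chain of three carbon atoms, C3, C7 and C8, with an aryl group on C8. The left-hand side of the 4-nitrophenyl member and that of the 4-methylphenyl member each hold an allylboron compound in which B9 is bonded to the methylene carbon C3, and C7 is doubly bonded to C8, the alkene carbon that carries the aryl group and one hydrogen. The right-hand side of each member is an isomer of its left-hand side: B9 is bonded to C8, and C3 and C7 make up a terminal vinyl group on C8. As drawn, C8 is a stereocentre there, with boron, the aryl group, C7 and one hydrogen as its four substituents. The right-hand side has the bond B9-C8, absent from the left-hand side, and B9-C3 is gone. C3-C7 rises to a double bond, and C7-C8 drops to a single bond.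

The one group that is changed is the aryl group: 4-nitrophenyl in the 4-nitrophenyl member, 4-methylphenyl in the 4-methylphenyl member. On both sides it stands directly on C8, an atom whose bonds change. The nitro or methyl group itself sits further off, on the ring carbon opposite the one bonded to C8, three ring bonds from it.

Neither the level nor the medium changes: each number is a reaction energy at B3LYP-D3(BJ)/def2-SVP in the gas phase; for both members the reaction energy is taken between the reactant and the product, each at its lowest located minimum, right-hand side less left-hand side; the same structures, optimised at B3LYP-D3(BJ)/def2-SVP, are used for both kinds of energy, and the harmonic frequencies come from that level; reaction energies are ranked with their signs, the more negative being the lower, and not ranked at 1.0 kcal/mol or less apart; in the free energies the temperature is 298.15 K and each molecule is an ideal gas at 1 atm.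

The 4-nitrophenyl member has a reaction energy of 5.3 kcal/mol in electronic energy, the 4-methylphenyl member one of 4.5 kcal/mol: too close to call, the difference being 0.8 kcal/mol.

The reaction energies in free energy are 6.4 kcal/mol (the 4-nitrophenyl member) and 5.1 kcal/mol (the 4-methylphenyl member); the difference comes to 1.3 kcal/mol, and the lower value belongs to the 4-methylphenyl member.

On paper, the 4-methylphenyl member's reaction forwards and the 4-nitrophenyl member's backwards add up to an exchange, whose energy is the 4-methylphenyl member's reaction energy less the 4-nitrophenyl member's.

From electronic energy to free energy, +1.1 kcal/mol is the shift of the 4-nitrophenyl member's reaction energy and +0.6 kcal/mol that of the 4-methylphenyl member's; the difference reads -0.8 kcal/mol in electronic energy and -1.3 kcal/mol in free energy and so changes by 0.5 kcal/mol.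

In this class, where 88 pairs of 89 reactions are counted, this change of the kind of energy shifts a reaction energy by 0.7 kcal/mol and the difference within a pair by 1.5 kcal/mol, median sizes; in eight pairs out of ten the difference changes by at most 2.0 kcal/mol; ranking is possible in electronic energy for 69 pairs: in free energy the ranking comes out the same in 63, opposite in none, too close to call in 6; this pair is one of the pairs counted for the class.

If a further pair from the class is to be judged, estimate the difference in free energy by the one in electronic energy; eight times out of ten the two lie within 2.0 kcal/mol; in 63 of the 69 ranked pairs the lower member stays the same; single reaction energies are shifted no more than differences in this class: 0.7 kcal/mol against 1.5 kcal/mol in the median; the accuracy of the harmonic treatment is not what these counts test.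

In this pair the difference changes by 0.5 kcal/mol, within the rule's 2.0 kcal/mol; no ranking can be given in electronic energy; in free energy the 4-methylphenyl member is the lower.

How often such an estimate holds was counted on some computed cases of the class; for further cases it may hold less often.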